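`COc1ccc([S@:9](=O)[O:1][C:4](C)(C)[C:6]#[CH:8])cc1`

The bonds to be made and broken are your task today, C8-S9 and C4-O1: can you find them in `COc1ccc([S@:9](=O)[O:1][C:4](C)(C)[C:6]#[CH:8])cc1>>COc1ccc([S@@:9](=O)([CH:8]=[C:6]=[C:4](C)C)=[O:1])cc1`?

The step drawn here, read from left to right, is a [2,3] rearrangement of a propargyl sulfinate to an allenyl sulfone.

What do you have on the left? A sulfur, S9, carries a para-methoxyphenyl ring, one oxygen on a double bond, and O1 on a single bond. O1 is joined to C4, and C4 carries two methyl groups and the alkyne carbon C6. C6 is triply bonded to C8, the end of the chain, and C8 carries one hydrogen. Count along S9, O1, C4, C6, C8 and you have five atoms. S9 is drawn with a defined configuration here.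

And on the right? S9 now carries two oxygens on double bonds, one of them O1, and its two carbon partners are the ring and C8. C8, C6 and C4 make up the allene, with two double bonds meeting at C6. C8 carries a hydrogen and the sulfur, and C4 carries the two methyl groups.

Where is the new bond? C8-S9 forms, and it joins the two ends of that chain of five atoms. Which bond is gone? C4-O1 breaks, and O1 is then bonded to sulfur alone. What about the bonds in between? O1-S9 rises to a double bond, and C6-C4 rises to a double bond. C8-C6 is drawn triple in the reactant and double in the product.

Electronic energies in the gas phase are used throughout; both levels are run on one set of geometries, from B3LYP-D3(BJ)/def2-SVP; a reaction energy is the difference between the reactant and the product, each at its lowest located minimum. From B3LYP-D3(BJ)/def2-SVP to B3LYP-D3(BJ)/def2-TZVP this step's reaction energy goes from -2.5 kcal/mol to -18.1 kcal/mol: the reaction energy shifts by -15.6 kcal/mol. For this class (78 counted steps), the shift has its median at -14.3 kcal/mol; -15.3 kcal/mol to -13.1 kcal/mol holds eight of ten; this step, one of those counted, lies under that span. For a further step of this class, the estimate of the reaction energy at B3LYP-D3(BJ)/def2-TZVP is the value at B3LYP-D3(BJ)/def2-SVP less 14.3 kcal/mol, usually to within 1.2 kcal/mol, as far as that span reaches from the median; the margin is on the shift between the two levels alone, not on how accurate either level is. Worked on this step, -2.5 kcal/mol less 14.3 kcal/mol makes -16.8 kcal/mol; the calculation at B3LYP-D3(BJ)/def2-TZVP has -18.1 kcal/mol, a gap of 1.3 kcal/mol, outside the margin.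

How often such an estimate holds was counted on some computed cases of the class; for further cases it may hold less often.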